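Take the ring of six reacting atoms at the saddle point of this reaction: `N#C[C:1]1=[CH:6][CH:7]=[CH:9]C1.C[C:4](c1ncco1)=[S:2]>>C[C@:4]1(c2ncco2)[C@H:9]2C[C@:1](C#N)([CH:6]=[CH:7]2)[S:2]1`. The step drawn here, read from left to right, is a hetero-Diels-Alder reaction of a diene with a thiocarbonyl compound. Which atoms make up that ring? Going round it, you meet C1, C6, C7, C9, C4 and S2, and the saddle point has the exo shape.

What is the diene? It is `N#C[C:1]1=[CH:6][CH:7]=[CH:9]C1`, a cyclopentadiene: a five-membered carbon ring with one double bond between C1 and C6 and another between C7 and C9, and a methylene carbon linking C9 back to C1. C1 carries a cyano group, and C9 carries a hydrogen.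

And the partner? You have `C[C:4](=[S:2])c1ncco1`, in which C4 is double-bonded to S2. C4 also carries a methyl group and an oxazole ring, attached through the oxazole carbon that lies between nitrogen and oxygen.

Now the bonds. Two bonds form: C9-C4 joins one end of the diene to the thiocarbonyl carbon, and C1-S2 joins the other end to sulfur. C4-S2 drops to a single bond, C9-C7 drops to a single bond, C6-C1 drops to a single bond, and C7-C6 rises to a double bond.

What is new in the product, `C[C@@:4]1(c2ncco2)[S:2][C@@:1]2(C#N)[CH:6]=[CH:7][C@@H:9]1C2`? It is a bicycle with C1 and C9 as bridgeheads and with S2 and C4 as a new two-atom bridge. C1 now bears the cyano group and sulfur side by side, and C4 bears the methyl group, the oxazole ring, sulfur and C9.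

In the steps of this class two molecules meet at the saddle point; either barrier is a height above the separated molecules; energies, harmonic frequencies and geometries are from B3LYP-D3(BJ)/def2-SVP, each gas ideal, 1 atm, 298.15 K. The Gibbs free energy of activation is the electronic barrier plus the changes in zero-point energy and thermal enthalpy, plus the entropy term, which is minus the temperature times the change in entropy. On this step a correction of +15.4 kcal/mol links the electronic barrier, 6.4 kcal/mol, to the barrier in free energy, 21.8 kcal/mol. +14.6 kcal/mol is the entropy term by itself: where two molecules moved and turned freely, one unit does so at the saddle point, and the rest has become vibration. Four in five corrections among 148 counted steps of this class fall between +13.8 kcal/mol and +15.8 kcal/mol; the median is +14.7 kcal/mol; the step told here lies inside that range. Once 14.7 kcal/mol was added, the electronic barrier came within the margin, 1.1 kcal/mol, of the barrier in free energy in at least four of five counted steps; estimate a further step likewise. For this step the sum is 21.1 kcal/mol, the computed barrier 21.8 kcal/mol: a gap of 0.7 kcal/mol, inside the margin.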